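The forecaster could see the drawn structures, the list of bonds that change, the level and the medium; no energy, no length and no bond order of the calculation was available to it. The starting material is `C/C=C(\N)OCOC`, written with labels as `C[O:5][CH2:9][O:7]/[C:8](=[CH:1]/C)[NH2:2]`. In it the carbon C8 carries the amino nitrogen N2, is doubly bonded to C1, and is joined through O7 to the methylene carbon C9, which in turn carries the methoxy oxygen O5. The products as drawn are `[CH2:9]=[O:7]` and `C[O:5][CH:1](C)[C-:8]=[NH2+:2]`. Three bonds must therefore change their connectivity. C1-O5 forms. C8-O7 breaks. C9-O5 breaks. The atoms C1, C8, O7, C9 and O5 make up a ring of five atoms at the transition state, and the methoxy group passes from C9 to C1 while C9 and O7 leave as a separate molecule. In the drawn product C8 bears a formal negative charge and N2 a formal positive charge.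

From these structures the forecaster reasoned that a product with separated charges would be a poor one in a medium that offers no stabilisation. It reasoned that the step should cost a great deal of energy overall, so that the transition state should look like the product. The forecaster thought that O5 would be a reluctant partner for the attack by C1. It reasoned that the scission of two bonds would have to be paid for ahead of any return from the new bond. A barrier above that of ordinary pericyclic steps was therefore expected. For the geometry the forecaster argued that a product-like saddle point should show a new bond from C1 to O5 that is already fairly short. It expected the bond from C9 to O5 to be stretched but still partly intact.

The geometry of the calculated saddle point comes next. The calculation gives C1-O5 at 1.85 Å and C8-O7 at 2.00 Å and C9-O5 at 1.85 Å at the transition state. For reference, it gives C9-O5 measuring 1.39 Å at the reactant end of the path and C8-O7 measuring 1.38 Å, and on the other side C1-O5 measuring 1.44 Å at the product end of the path. The saddle point has a single imaginary frequency of 526i cm-1, and C1-O5 makes up 48% of the stretching of the three forming and breaking bonds in the imaginary mode. As for the course of the reaction, the path has a single stage.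

How far each bond has gone is a question for the bond orders; charges are IAO charges and bond orders are Wiberg bond orders in the IAO basis, at B3LYP-D3(BJ)/def2-SVP. The calculation gives a C1-O5 bond order of 0.46 at the transition state and a C9-O5 bond order of 0.46, beside a C8-O7 bond order of 0.33. In terms of progress, on average the three forming and breaking bonds stand at 58% of their change in bond order. The bonds that stay in place respond as well: the calculation gives a C8-N2 bond order of 1.45, a C8-C1 bond order of 1.39 and a C9-O7 bond order of 1.51. The charges at the two carbon atoms of the former double bond can be followed in the same way. The calculation gives C8 with a charge of 0.27 e at the reactant end of the path and C1 with a charge of -0.22 e. At the saddle point it gives C8 with a charge of -0.04 e at the transition state and C1 with a charge of 0.05 e.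

The energies remain. By convention, the level is ωB97M-V/def2-TZVP//B3LYP-D3(BJ)/def2-SVP in the gas phase and the energies are given in electronic energy, unless something else is named; a barrier is counted from the minimum at the reactant end of the path. For the overall change the calculation gives a reaction energy of 43.4 kcal/mol in electronic energy between the minima at the two ends of the path at ωB97M-V/def2-TZVP//B3LYP-D3(BJ)/def2-SVP in the gas phase. For the height of the saddle point, on this one geometry the barrier in electronic energy above the minimum at the reactant end of the path in the gas phase comes to 76.5 kcal/mol at B3LYP-D3(BJ)/def2-SVP, 85.9 kcal/mol at M06-2X/def2-TZVP and 80.1 kcal/mol at ωB97M-V/def2-TZVP.

The items of the forecast can now be taken one by one. On the barrier: the blind forecast of 52.0 kcal/mol for the barrier in electronic energy above the minimum at the reactant end of the path at ωB97M-V/def2-TZVP//B3LYP-D3(BJ)/def2-SVP in the gas phase came out 28.1 kcal/mol too low. On the place of the saddle point along the path: the blind forecast that the transition state would be late does not hold: the saddle point is central. On the forming bond: the blind forecast of 2.05 Å for C1-O5 at the transition state came out 0.20 Å too long. On the breaking bond to the methoxy oxygen: the forecast of 1.95 Å for C9-O5 came out 0.10 Å too long, which counts as a hit.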